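`COC(=O)c1cc[c:2]([N:7]=[N+:4]=[N-:9])[n:5]n1`

At the reactant end of the path stands a six-membered ring with two adjacent nitrogen atoms, N5 and an unlabelled neighbour. The ring carbon bonded to that neighbour bears the methyl ester group. C2 is bonded to N5 and carries the azide chain: N7 is attached to C2, N4 is the central atom with a formal plus charge, and N9 is the free tip with a formal minus charge.

The step as drawn is `COC(=O)c1cc[c:2]([N:7]=[N+:4]=[N-:9])[n:5]n1>>COC(=O)c1cc[c:2]2[n:7][n:4][n:9][n:5]2n1`.

The step drawn here, read from left to right, is an azide-tetrazole ring closure.

One bond is drawn as new: N5-N9 forms, joining the tip of the azide chain to the ring nitrogen. No atom enters or leaves, and the ester group is drawn alike on both sides. The product as drawn has a five-membered ring that shares an edge with the six-membered ring. The members of the new ring are C2, N7, N4, N9 and N5. N5 now has bonds to C2, to N9 and to its unlabelled neighbour. The drawing of the product carries no formal charge on N4 or N9.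

What follows is electronic energy at B3LYP-D3(BJ)/def2-SVP in the gas phase wherever nothing else is named, with each barrier counted from the minimum at the reactant end of the path. The bond orders are of Wiberg's kind, in the IAO basis.

The atoms to watch are N5 and N9. At 2% of the stretch of the path in which the bonds change the electronic energy at B3LYP-D3(BJ)/def2-SVP in the gas phase is 14.5 kcal/mol above the minimum at the reactant end of the path, with N5-N9 at 2.44 Å (bond order 0.10).

Where does the transition state lie? The transition state lies at 35% of the stretch of the path in which the bonds change.

How high does the saddle point stand? The step has an 18.4 kcal/mol barrier in electronic energy above the minimum at the reactant end of the path at B3LYP-D3(BJ)/def2-SVP in the gas phase. Beside that figure stands a 19.2 kcal/mol barrier in electronic energy above the minimum at the reactant end of the path at ωB97M-V/def2-TZVP//B3LYP-D3(BJ)/def2-SVP in the gas phase.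

How far has the bond change come at the transition state? Judged by how far the bond change has come at the transition state, 27% (under 40% early, over 60% late), the transition state is early; the per cent of the stretch says where it lies on the way, which is another measure.

In how many pieces does the change at the ring nitrogen arrive? That stays a plain matter of the path: along the path the bonds change in one stage.

Where is the midpoint of the change at N5-N9? N5-N9 is half changed at 59% of the stretch of the path in which the bonds change.

And what do N5 and N9 show further along the stretch? At 73% of the stretch of the path in which the bonds change the electronic energy at B3LYP-D3(BJ)/def2-SVP in the gas phase is 12.4 kcal/mol above the minimum at the reactant end of the path, with N5-N9 at 1.70 Å (bond order 0.78).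

The point at 73% of that stretch is not the path's end: its energy stands 16.5 kcal/mol above the minimum at the product end of the path. The calculation finds a reaction energy in electronic energy between the minima at the two ends of the path at B3LYP-D3(BJ)/def2-SVP in the gas phase that comes to -4.1 kcal/mol.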